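`C[N:5](C)[CH2:2]C#N`

Student: If I put a methyl group on the nitrogen in place of its hydrogen, what does that do to the hydrogen shift from carbon to nitrogen?

Tutor: Look at what the two reactions share. In both, an amine nitrogen N5 is bonded to a carbon C2, and C2 carries a cyano group and the hydrogen H2. In the reactant H2 sits on C2; in the product it sits on N5, which then bears a formal positive charge, while C2 bears a formal negative one. Two bonds change: N5-H2 forms and C2-H2 breaks. The product is one molecule in both cases.

Now the one change. The methyl member is `C[N:5](C)[CH2:2]C#N>>C[NH+:5](C)[CH-:2]C#N`, and its N5 carries two methyl groups. The hydrogen member is `C[NH:5][CH2:2]C#N>>C[NH2+:5][CH-:2]C#N`, and its N5 carries one methyl group and one hydrogen. The varied group stands directly on N5, an atom that receives a new bond.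

That leaves several questions. How high is each barrier? What charge does N5 carry at each saddle point? Where does each step come out in energy?

A word on conventions: unless something else is named, an energy here is an electronic energy at ωB97X-D3/def2-TZVP in the gas phase, and a barrier is counted from the reactant as the data set optimised it. The energies at ωB97X-D3/def2-TZVP are those of the data set of Grambow, Pattanaik and Green; the set checked for each saddle point that the motion of the imaginary mode fits the bonds that change and reports no path followed down from any of them; bond orders, charges and any energy named at B3LYP-D3(BJ)/def2-SVP are ours, on the data set's geometries. For the barriers, the calculation finds that going from the hydrogen member to the methyl member lowers the barrier in electronic energy at ωB97X-D3/def2-TZVP in the gas phase (above the reactant as the data set optimised it) by 1.8 kcal/mol, from 70.7 kcal/mol to 68.9 kcal/mol.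

Next, the two transition states side by side. For what follows, bond orders are Wiberg bond orders in the IAO basis and charges are IAO charges, at B3LYP-D3(BJ)/def2-SVP on the data set's geometries. The varied group stands on N5. The atom to ask about is N5 itself, and there the charge on N5 at the transition state of the methyl member, -0.16 e, is more positive than that at the transition state of the hydrogen member, -0.31 e. What about the other reacting atoms and the two changing bonds? Here the two members are about the same in the mean share of their change in bond order that the two forming and breaking bonds have made, the charge on C2, the charge on H2 and the synchronicity, all at the transition state. On where the saddle point lies between the two sides, the transition state is central in both members.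

Finally, the product side, where computed values show that the reaction energy in electronic energy at ωB97X-D3/def2-TZVP in the gas phase (between the two sides as the data set optimised them) for the hydrogen member, 43.5 kcal/mol, is higher than that for the methyl member, 41.9 kcal/mol.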